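Begin with the ring of five atoms in which the bonds change, and you have it in the reaction `CC[C:2]#[N+:6][O-:9].CO[C:3]#[C:8]C>>CC[c:2]1[n:6][o:9][c:3](OC)[c:8]1C`. Read the labels across the arrow. In one molecule C2 is joined to N6 and N6 to O9; in the other, C3 is joined to C8. The step drawn here, read from left to right, is a 1,3-dipolar cycloaddition of a nitrile oxide to an alkyne. Partner A is `CC[C:2]#[N+:6][O-:9]`, which bears C2, N6 and O9, and partner B is `C[C:8]#[C:3]OC`, which bears C3 and C8.

Now, what has to happen? Two bonds form, C2-C8 and O9-C3, and those two closures make the ring. Which groups stand on the reacting atoms? An ethyl group sits on C2, a methoxy group on C3 and a methyl group on C8. That leaves you with open questions. Do the two new bonds close at one stroke, or is there an intermediate between them? Which of them moves first? What does the step cost?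

Go to the saddle point, and ask how long the new bonds are there. The optimised structure has lengths of 2.23 Å for C2-C8 and 2.52 Å for O9-C3 at the transition state. What motion carries the system across? You find a single imaginary frequency of 409i cm-1. C2-C8 makes up 70% of the stretching of the two forming bonds in the imaginary mode.

How far have the bonds come? For that you need a definition: by bond order is meant the Wiberg bond order in the IAO basis, by charge the IAO charge, at B3LYP-D3(BJ)/def2-SVP. The bond order of O9-C3 at the transition state, 0.15, is smaller than that of C2-C8, 0.26. The two forming bonds have made 17% of their change in bond order on average at the transition state. And the sequence? Along the path C2-C8 changes before O9-C3. The saddle point is early, and the path has a single stage.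

Which pair of frontier orbitals lies closest across the two partners? The gap from the HOMO of partner B to the LUMO of partner A at B3LYP-D3(BJ)/def2-SVP, 6.7 eV, is smaller than the gap from the HOMO of partner A to the LUMO of partner B at B3LYP-D3(BJ)/def2-SVP, 8.3 eV.

Now the height of the climb. To read it, take this convention: unless the sentence names something else, read every energy as electronic energy at ωB97X-D/def2-SVP on geometries from B3LYP-D3(BJ)/def2-SVP in the gas phase and every barrier as measured from the complex of the two partners. The calculation gives a barrier of 21.4 kcal/mol above the complex of the two partners, in electronic energy at ωB97X-D/def2-SVP//B3LYP-D3(BJ)/def2-SVP in the gas phase. What does it cost to bend each partner into shape? The electronic distortion energy of partner A at B3LYP-D3(BJ)/def2-SVP in the gas phase, 16.6 kcal/mol, is larger than that of partner B, 8.7 kcal/mol.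

Where does the step end? At `CCc1noc(OC)c1C`, with a reaction energy of -88.7 kcal/mol between the minima at the two ends of the path, in electronic energy at ωB97X-D/def2-SVP//B3LYP-D3(BJ)/def2-SVP in the gas phase.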